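The forecaster had the drawn structures, the bonds that change, the level and the medium before it, and it had no number of the calculation. The step it faced is `CC(C)C/[C:1]([C:8](C)=[O:3])=[C:2](\C)[CH3:9]>>CC(C)C/[C:1](=[C:8](\C)[OH:3])[C:2](C)=[CH2:9]`.

The step drawn here, read from left to right, is a [1,5] sigmatropic shift of hydrogen from a methyl group, cis to the carbonyl group, to the oxygen of an enone or enal, giving a dienol.

What can be read from the drawing? In the reactant, C8 carries O3 and a methyl group, and C1 carries the isobutyl group. C2 carries two methyl groups, and one of them is C9, which holds H9. The chain from C9 over C2, C1 and C8 ends at O3. H9-C9 breaks and H9-O3 forms. C9-C2 rises to a double bond, C1-C8 as well; C2-C1 drops to a single bond, C8-O3 as well.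

What would the climb cost? The forecaster reasoned that the transfer would be demanding because the hydrogen would have to leave a saturated carbon for oxygen. It also thought that the framework would have to twist into an s-cis arrangement. The forecaster argued that the basicity of the carbonyl oxygen would lower the barrier compared with a shift between two carbons. It guessed one figure for the barrier from these points.

Where on the path would the saddle point lie? The forecaster judged that the dienol would be less stable than the enone. It concluded that the step would cost energy and that the transition state should lie late. The forecaster pictured H9-C9 strongly stretched and H9-O3 still long but developing.

How high is the climb in the calculation? Energies are given in electronic energy at ωB97M-V/def2-TZVP//B3LYP-D3(BJ)/def2-SVP in the gas phase and a barrier is counted from the reactant at its lowest located minimum, unless something else is named. Level after level on the same structures (the saddle point and the minima on both sides, from B3LYP-D3(BJ)/def2-SVP), the barrier in electronic energy above the reactant at its lowest located minimum in the gas phase reads 26.6 kcal/mol at B3LYP-D3(BJ)/def2-SVP, 30.4 kcal/mol at B3LYP-D3(BJ)/6-31G(d), 29.7 kcal/mol at M06-2X/def2-TZVP, 28.7 kcal/mol at ωB97X-D/def2-SVP and 29.9 kcal/mol at ωB97M-V/def2-TZVP. The blind forecast of 32.0 kcal/mol for the barrier in electronic energy above the reactant at its lowest located minimum at ωB97M-V/def2-TZVP//B3LYP-D3(BJ)/def2-SVP in the gas phase lies 2.1 kcal/mol over the calculated value.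

Does the surrounding medium move the climb? At B3LYP-D3(BJ)/def2-SVP, in electronic energy, the SMD (solvation model based on density) continuum model of toluene in place of the gas phase moves the barrier, counted from the reactant at its lowest located minimum, by 0.7 kcal/mol: the two values count as about the same. At B3LYP-D3(BJ)/def2-SVP, in electronic energy, the SMD (solvation model based on density) continuum model of acetonitrile in place of the gas phase raises the barrier, counted from the reactant at its lowest located minimum, by 1.2 kcal/mol. The conductor-like model comes next. At B3LYP-D3(BJ)/def2-SVP, in electronic energy, a conductor-like polarizable continuum model of toluene in place of the gas phase moves the barrier, counted from the reactant at its lowest located minimum, by 0.6 kcal/mol: the two values count as about the same. At B3LYP-D3(BJ)/def2-SVP, in electronic energy, a conductor-like polarizable continuum model of acetonitrile in place of the gas phase raises the barrier, counted from the reactant at its lowest located minimum, by 1.2 kcal/mol.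

What does the step cost from one end to the other? From end to end it carries a 10.0 kcal/mol reaction energy at ωB97M-V/def2-TZVP//B3LYP-D3(BJ)/def2-SVP in the gas phase, in electronic energy, between the reactant and the product, each at its lowest located minimum.

Does anything stand between those two ends? The path runs in one stage.

Where does the hydrogen stand at the saddle point? On the carbon side, the calculation starts from an H9-C9 distance of 1.10 Å at the reactant end of the path and arrives at an H9-C9 distance of 1.38 Å at the transition state. The forecast of 1.40 Å for H9-C9 is 0.02 Å longer than the calculated value and counts as a hit. On the oxygen side, the optimised saddle point has an H9-O3 distance of 1.24 Å. The forecast of 1.30 Å for H9-O3 is 0.06 Å longer than the calculated value and counts as a hit. The path ends with an H9-O3 distance of 0.97 Å at the product end of the path.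

How does charge sit on the atoms of the transfer? The charges are IAO charges and the bond orders are of Wiberg's kind, in the IAO basis, at B3LYP-D3(BJ)/def2-SVP. H9 carries 0.16 e on H9 at the reactant end of the path and 0.27 e on H9 at the transition state. C9 carries -0.39 e on C9 at the reactant end of the path and -0.47 e on C9 at the transition state. O3 carries -0.42 e on O3 at the reactant end of the path and -0.43 e on O3 at the transition state.

And the bonds of the framework? The transition state shows a C9-C2 bond order of 1.36 and a C1-C8 bond order of 1.35. Beside them stand a C2-C1 bond order of 1.36 and a C8-O3 bond order of 1.40.

How far has the transfer itself come at the saddle point? The moving hydrogen shows an H9-C9 bond order of 0.43 and an H9-O3 bond order of 0.42. H9-C9 stands at 56% of its change in bond order, and H9-O3 stands at 52% of its change in bond order. The two forming and breaking bonds have made 54% of their change in bond order on average. The blind forecast that the transition state would be late does not hold: this is a central transition state.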